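Let us put the reaction on the board and read it slowly: `C/[N:3]=[N+:6](\C)[N-:5]C(=O)C(F)(F)F.CC[C:4]#[C:2]C>>CC[C:4]1=[C:2](C)[N:3](C)[N:6](C)[N:5]1C(=O)C(F)(F)F`.

The forecaster reasoned that the two alkyne carbons were almost equivalent and that any difference between the new bonds would have to come from the nitrogen chain.

As drawn, from left to right, this step is a 1,3-dipolar cycloaddition of an azimine to an alkyne.

Partner A is `C/[N:3]=[N+:6](\C)[N-:5]C(=O)C(F)(F)F`, which bears N3, N5 and N6, and partner B is `C[C:2]#[C:4]CC`, which bears C2 and C4.

Now we read the drawing atom by atom. N6 sits in the middle of the chain of three nitrogens, with a methyl group and a formal plus charge. N3 stands at one end of the chain with a methyl group, and N5 stands at the other end with a formal minus charge and the trifluoroacetyl group. On the alkyne, C2 carries a methyl group and C4 an ethyl group. N3-C2 and N5-C4 are the two bonds that form. N3-N6 drops to a single bond, and the triple bond between C2 and C4 ends as the double bond of the ring. Walking around the product ring we pass C2, N3, N6, N5 and C4, five atoms, and each nitrogen keeps its substituent. The formal charges are gone from the product as drawn.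

What would the climb to that ring cost? The forecaster reasoned that the dipole would give up its delocalization and that the alkyne would have to bend. Against that, the new bonds should be strong. It expected the trifluoroacetyl group to steady the dipole and to push the barrier up a little. It expected the alkyl groups on the alkyne to help by raising its occupied orbital. The forecaster concluded that all this would come to one definite figure for the barrier.

Then the shape of the saddle point. The forecaster argued that N3 would keep its nucleophilic character, while the lone pair of N5 would drain into the carbonyl. It expected N3-C2 to be the shorter contact and N5-C4 to be the longer one. It pictured the alkyne as only partly bent. The forecaster concluded that the transition state would be central along the path.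

Now we turn to the calculation, and we begin with geometry. The optimised saddle point has N3-C2 measuring 2.15 Å at the transition state.

The forecast of 2.20 Å for N3-C2 came out 0.05 Å too long, which counts as a hit.

At the other end of the nitrogen chain the same structure has N5-C4 measuring 2.20 Å.

The forecast of 2.35 Å for N5-C4 came out 0.15 Å too long, which counts as a hit.

For scale, the closed ring shows N3-C2 measuring 1.42 Å at the product end of the path and N5-C4 measuring 1.45 Å.

A second yardstick helps here: bond orders are Wiberg bond orders in the IAO basis and charges are IAO charges, at B3LYP-D3(BJ)/def2-SVP. The forming bonds show an N3-C2 bond order of 0.34 at the transition state and an N5-C4 bond order of 0.28. The bonds of the old framework carry an N3-N6 bond order of 1.34, a C2-C4 bond order of 2.40 and an N6-N5 bond order of 1.21.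

Let us write the progress of each new bond beside its label. N3-C2 has made 31% of its change in bond order, and N5-C4 has made 29% of its change in bond order. At the transition state, N3-C2 and N5-C4 are about equally far along. On average the two forming bonds stand at 30% of their change in bond order at the transition state.

The blind forecast that the transition state would be central does not hold: the transition state is early.

The path has a single stage.

Next we follow the charge between the two molecules. Partner A has taken up 0.07 e of charge at the transition state, and partner B has given up 0.07 e of charge at the transition state.

The frontier orbitals belong on the board as well. The ladder starts with the HOMO of partner A at -7.0 eV at B3LYP-D3(BJ)/def2-SVP and the LUMO of partner A at -2.3 eV at B3LYP-D3(BJ)/def2-SVP. Opposite them stand the HOMO of partner B at -6.7 eV at B3LYP-D3(BJ)/def2-SVP and the LUMO of partner B at 1.2 eV at B3LYP-D3(BJ)/def2-SVP. The gap from the HOMO of partner B to the LUMO of partner A at B3LYP-D3(BJ)/def2-SVP, 4.4 eV, is smaller than the gap from the HOMO of partner A to the LUMO of partner B at B3LYP-D3(BJ)/def2-SVP, 8.2 eV.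

We are ready for energies. Energies are given in electronic energy at ωB97M-V/def2-TZVP//B3LYP-D3(BJ)/def2-SVP in the gas phase, unless something else is named, and a barrier is counted from the separated molecules.

The two sides of the arrow differ by a reaction energy in electronic energy between the separate, relaxed molecules of the two sides at ωB97M-V/def2-TZVP//B3LYP-D3(BJ)/def2-SVP in the gas phase that comes to -63.1 kcal/mol.

Now we split the climb into what the partners pay to bend and what they get back from each other. The 12.0 kcal/mol of electronic energy to distort partner A, the 12.6 kcal/mol of electronic energy to distort partner B and the electronic interaction energy of -17.8 kcal/mol between them add up to the barrier of 6.8 kcal/mol in electronic energy above the separated molecules at B3LYP-D3(BJ)/def2-SVP in the gas phase.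

What does a surrounding medium do to the climb? We try two continuum models. Going from the gas phase to the SMD (solvation model based on density) continuum model of toluene at B3LYP-D3(BJ)/def2-SVP, in electronic energy, raises the barrier, counted from the separated molecules, by 2.2 kcal/mol. Going from the gas phase to the SMD (solvation model based on density) continuum model of acetonitrile at B3LYP-D3(BJ)/def2-SVP, in electronic energy, raises the barrier, counted from the separated molecules, by 5.4 kcal/mol.

Last comes the height of the barrier itself. Keeping the structures of the saddle point and of the minima on both sides as B3LYP-D3(BJ)/def2-SVP gave them, the barrier in electronic energy above the separated molecules in the gas phase is 6.8 kcal/mol at B3LYP-D3(BJ)/def2-SVP, 13.0 kcal/mol at B3LYP-D3(BJ)/def2-TZVP, 12.4 kcal/mol at M06-2X/6-311+G(d,p), 9.5 kcal/mol at M06-2X/6-31G(d) and 13.5 kcal/mol at ωB97M-V/def2-TZVP.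

The blind forecast of 19.0 kcal/mol for the barrier in electronic energy above the separated molecules at ωB97M-V/def2-TZVP//B3LYP-D3(BJ)/def2-SVP in the gas phase came out 5.5 kcal/mol too high.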